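Look at what hangs on the atoms that will meet. One partner is the enolate `[CH2:1]=[CH:4][O-:5]`: C1 is a methylene end, double-bonded to C4, and C4 holds one hydrogen and O5, which bears the negative charge. The other partner is the ketone `CC(C)(C)[C:9]([CH:7]=[CH2:10])=[O:2]`: C10 is also a methylene end, double-bonded to C7, C7 is bonded to the carbonyl carbon C9, and C9 carries O2 and a tert-butyl group. Counting from the reacting atoms, O5 stands two bonds from C1, while O2 stands three bonds from C10. The drawn product is `CC(C)(C)/[C:9](=[CH:7]/[CH2:10][CH2:1][CH:4]=[O:5])[O-:2]`.

Reading the two sides against each other, one new bond forms, C1-C10, and it joins the two methylene ends. C1-C4 drops to a single bond and C4-O5 rises to a double bond, which leaves an aldehyde at that end of the chain. C10-C7 drops to a single bond, C7-C9 rises to a double bond and C9-O2 drops to a single bond, and the negative charge now stands on O2. The five carbons C9, C7, C10, C1 and C4 stand in one open chain, with O2 on C9 and O5 on C4.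

The step drawn here, read from left to right, is a Michael addition of an enolate or phenolate through carbon. The path runs in one stage.

For the numbers along the path, two conventions come in. What follows is electronic energy at B3LYP-D3(BJ)/ma-def2-SVP (with p functions on hydrogen) in a conductor-like polarizable continuum model of dimethyl sulfoxide wherever nothing else is named, with each barrier counted from the complex of the two partners; the geometries were optimised in that medium too. Bond orders are Wiberg bond orders in the IAO basis.

The bond to watch is C1-C10, between the two methylene ends. At 24% of the stretch of the path in which the bonds change the electronic energy at B3LYP-D3(BJ)/ma-def2-SVP (with p functions on hydrogen) in a conductor-like polarizable continuum model of dimethyl sulfoxide is 2.9 kcal/mol above the complex of the two partners, with C1-C10 at 2.71 Å (bond order 0.10).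

Where does the transition state lie? The transition state lies at 55% of the stretch of the path in which the bonds change. How high does it stand? The calculation gives a barrier of 4.8 kcal/mol in electronic energy above the complex of the two partners at B3LYP-D3(BJ)/ma-def2-SVP (with p functions on hydrogen) in a conductor-like polarizable continuum model of dimethyl sulfoxide. Next to it stands a barrier of 10.1 kcal/mol in electronic energy above the complex of the two partners at ωB97M-V/def2-TZVP//B3LYP-D3(BJ)/ma-def2-SVP (with p functions on hydrogen) in a conductor-like polarizable continuum model of dimethyl sulfoxide.

How far has the bond change come at that point? Judged by how far the bond change has come at the transition state, 34% (under 40% early, over 60% late), the transition state is early; the per cent of the stretch says where it lies on the way, which is another measure.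

Where does C1-C10 reach the middle of its change? C1-C10 reaches half of its change at 65% of the stretch of the path in which the bonds change.

The new bond C1-C10 is the one to read once more. At 97% of the stretch of the path in which the bonds change the electronic energy at B3LYP-D3(BJ)/ma-def2-SVP (with p functions on hydrogen) in a conductor-like polarizable continuum model of dimethyl sulfoxide is 8.3 kcal/mol below the complex of the two partners, with C1-C10 at 1.63 Å (bond order 0.91).

At 97% of that stretch the path is not yet at its end: the energy there lies 5.5 kcal/mol above the minimum at the product end of the path. The step carries a -13.8 kcal/mol reaction energy in electronic energy between the minima at the two ends of the path at B3LYP-D3(BJ)/ma-def2-SVP (with p functions on hydrogen) in a conductor-like polarizable continuum model of dimethyl sulfoxide.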